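Before anything else, look at what hangs on each reacting atom. The nitrone `C1C[N+:7]([O-:2])=[CH:5]C1` is a five-membered ring: C5 is the ring carbon double-bonded to N7 and carries one hydrogen, while O2 is attached to the positively charged N7 and bears a negative charge of its own. The alkyne `c1coc(C[C:6]#[CH:8])n1` has a bare terminal carbon, C8, and an inner carbon, C6, which carries a methylene group leading to an oxazole ring.

These two partners can meet in two ways. The substituted carbon at oxygen path, drawn as `C1C[N+:7]([O-:2])=[CH:5]C1.c1coc(C[C:6]#[CH:8])n1>>c1coc(C[C:6]2=[CH:8][C@H:5]3CCC[N:7]3[O:2]2)n1`, forms C5-C8 and O2-C6 and gives `C1=C(Cc2ncco2)ON2CCC[C@H]12`. The substituted carbon at carbon path, drawn as `C1C[N+:7]([O-:2])=[CH:5]C1.c1coc(C[C:6]#[CH:8])n1>>c1coc(C[C:6]2=[CH:8][O:2][N:7]3CCC[C@@H:5]32)n1`, forms C5-C6 and O2-C8 and gives `[CH:8]1=[C:6](Cc2ncco2)[C@H:5]2CCC[N:7]2[O:2]1`. Either way two bonds form, and the reacting atoms make a ring of five atoms at the transition state. In both products C5-N7 drops to a single bond and C6-C8 drops from a triple to a double bond.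

From the structures alone the forecaster reasoned that the methylene would insulate the oxazole ring from the triple bond. The alkyne should then behave as a plain terminal alkyne. The forecaster argued that orbital matching would pair C5 with the terminal carbon C8 and O2 with C6. It also reasoned that a bond from the ring-bound carbon C5 to C6 would bring the oxazolylmethyl group up against the nitrone ring. The small oxygen end should tolerate that group easily. The forecaster expected that the substituted carbon at oxygen path would have the lower barrier, and it guessed a figure for the gap.

The level here is ωB97M-V/def2-TZVP//B3LYP-D3(BJ)/def2-SVP in the gas phase and the kind of energy electronic energy, save where another is named; a barrier is measured from the separated molecules. On the order of the two barriers, the blind forecast that the substituted carbon at oxygen path would have the lower barrier holds: the barrier in electronic energy above the separated molecules at ωB97M-V/def2-TZVP//B3LYP-D3(BJ)/def2-SVP in the gas phase on the substituted carbon at carbon path, 11.8 kcal/mol, is higher than that on the substituted carbon at oxygen path, 9.8 kcal/mol. The blind forecast of 2.5 kcal/mol for the gap by which the substituted carbon at oxygen path would lie below the other, both barriers taken in electronic energy above the separated molecules at ωB97M-V/def2-TZVP//B3LYP-D3(BJ)/def2-SVP in the gas phase, came out 0.5 kcal/mol too large, which counts as a hit.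

Now to the saddle points themselves, and by bond order is meant the Wiberg bond order in the IAO basis, at B3LYP-D3(BJ)/def2-SVP. One optimised structure shows C5-C8 at 2.17 Å and O2-C6 at 2.11 Å at the transition state of the substituted carbon at oxygen path. In that structure, C5-C8 stands at 35% of its change in bond order, and O2-C6 stands at 29% of its change in bond order. The rival saddle point shows C5-C6 at 2.23 Å and O2-C8 at 2.04 Å at the transition state of the substituted carbon at carbon path. Turning to its bond orders, C5-C6 stands at 33% of its change in bond order, and O2-C8 stands at 32% of its change in bond order.

Putting the two barriers side by side, the substituted carbon at oxygen path is favoured over the substituted carbon at carbon path, of the paths computed. In numbers, the barrier in electronic energy above the separated molecules at ωB97M-V/def2-TZVP//B3LYP-D3(BJ)/def2-SVP in the gas phase of the substituted carbon at carbon path lies 2.0 kcal/mol above that of the substituted carbon at oxygen path.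

What, then, do the two transition states look like next to each other? On their place along the reaction, the transition state is early in both paths. For the two new bonds of the rival path, at the transition state of the substituted carbon at carbon path, C5-C6 and O2-C8 are about equally far along.

The two products can be compared as well, and the reaction energy in electronic energy between the separate, relaxed molecules of the two sides at ωB97M-V/def2-TZVP//B3LYP-D3(BJ)/def2-SVP in the gas phase on the substituted carbon at oxygen path, -53.1 kcal/mol, is lower than that on the substituted carbon at carbon path, -51.5 kcal/mol. As a final look at the barriers, the barrier in electronic energy above the separated molecules at B3LYP-D3(BJ)/def2-SVP in the gas phase on the substituted carbon at carbon path, 6.2 kcal/mol, is higher than that on the substituted carbon at oxygen path, 4.6 kcal/mol.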